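`N#C[C:5]#[N+:7][O-:6].C/[CH:9]=[CH:8]\CO`

The bonds that change in this case lie in a ring of five atoms: C5, N7 and O6 of one partner, C8 and C9 of the other. The three-atom partner is `N#C[C:5]#[N+:7][O-:6]`, a unit in which C5 carries a cyano group, N7 bears the formal positive charge and O6 the formal negative one. The two-atom partner is `C/[CH:9]=[CH:8]\CO`, an alkene with a methyl group on C9 and a hydroxymethyl group on C8. The product, `C[C@H:9]1[C:5](C#N)=[N:7][O:6][C@H:8]1CO`, is a five-membered heterocycle that keeps all three substituents on their original carbons.

Reading the drawn structures against each other fixes what must happen. C5-C9 forms and O6-C8 forms, and these two new bonds close the ring. C5-N7 drops to a double bond. C9-C8 drops to a single bond. Both C8 and C9 become stereocentres in the product, with the methyl and hydroxymethyl groups on neighbouring ring carbons.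

The drawings leave several matters open. Does the path pass through an intermediate, or does it run through in one go? Where on the path does the transition state lie, and how long are the two new bonds there? How high is the barrier? What does the ring look like once the energy has passed below that of the starting complex?

Two conventions are needed at this point. For the energies, the level is B3LYP-D3(BJ)/def2-SVP in the gas phase and the energies are given in electronic energy, unless something else is named; a barrier is counted from the complex of the two partners. For the bonding, by bond order is meant the Wiberg bond order in the IAO basis, by charge the IAO charge.

On the question of intermediates, the path has a single stage. Attention then turns to the top of the profile, where the two gaps across the ring, between C5 and C9 and between O6 and C8, are the quantities to inspect. In the calculation, at 26% of the stretch of the path in which the bonds change the electronic energy at B3LYP-D3(BJ)/def2-SVP in the gas phase is 12.6 kcal/mol above the complex of the two partners, with C5-C9 at 2.24 Å (bond order 0.27), O6-C8 at 2.49 Å (0.17). As to its place on the path, judged by how far the bond changes have come, the transition state is early.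

The optimised structures yield a barrier in electronic energy above the complex of the two partners at B3LYP-D3(BJ)/def2-SVP in the gas phase that comes to 12.6 kcal/mol. A single-point evaluation on the same geometries gives a barrier in electronic energy above the complex of the two partners at ωB97M-V/def2-TZVP//B3LYP-D3(BJ)/def2-SVP in the gas phase that comes to 15.1 kcal/mol.

How each new bond develops along the path can be stated separately for each. For the carbon-carbon contact, C5-C9 is half changed at 40% of the stretch of the path in which the bonds change. For the oxygen-carbon contact, O6-C8 is half changed at 55% of that stretch.

What remains is the product side of the path, where the same two distances are again the thing to inspect, now alongside the energy relative to the starting complex. On that side, at 73% of the stretch of the path in which the bonds change the electronic energy at B3LYP-D3(BJ)/def2-SVP in the gas phase is 13.7 kcal/mol below the complex of the two partners, with C5-C9 at 1.63 Å (bond order 0.88), O6-C8 at 2.02 Å (0.60).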